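Bonds to keep straight, by label, in `N#CC[C@H:6]1[CH2:1][C:7](=O)[CH2:8]1>>N#CC[CH:6]=[CH2:8].O=[C:7]=[CH2:1]`: C1-C6 and C8-C7 on the breaking side, C1-C7 and C6-C8 on the side where the bond order changes.

The step drawn here, read from left to right, is a [2+2] cycloreversion of a cyclobutanone to a ketene and an alkene.

The reactant, `N#CC[CH:6]1[CH2:1][C:7](=O)[CH2:8]1`, is a four-membered carbon ring with a ketone in it. Going round the ring, the atoms run C6, C1, C7, C8 and back to C6. C7 is the carbonyl carbon: it carries the oxygen through a double bond and has no hydrogen. C1 and C8 are the methylene carbons on either side of C7, and each is also bonded to C6. C6 is the one ring carbon with a substituent, and it bears one hydrogen and a cyanomethyl group, a methylene joined to the cyano group. In the drawing, C1 and C8 carry the same atoms, two hydrogens each. The labels tell them apart by their fate: C1 stays on C7, and C8 stays on C6.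

Two ring bonds break, C1-C6 and C8-C7, and these two share no atom. Each ring carbon loses one ring partner and keeps the other. The two ring bonds that stay, C1-C7 and C6-C8, each rise to a double bond. The cyanomethyl group and the carbonyl oxygen take no part in the list of changes.

Two molecules result, and neither has a ring. In the ketene `[CH2:1]=[C:7]=O`, the new C1-C7 double bond gives C7 two double bonds, one to C1 and one to oxygen. In the alkene `[CH2:8]=[CH:6]CC#N`, the new C6-C8 double bond leaves C6 with its hydrogen and cyanomethyl group, and C8 is a terminal methylene.

B3LYP-D3(BJ)/def2-SVP for energies, geometries and harmonic frequencies alike, an ideal gas at 298.15 K and 1 atm; in this class one molecule passes through the saddle point, and barriers count from the reactant at its lowest located minimum. The Gibbs free energy of activation is the electronic barrier plus the changes in zero-point energy and thermal enthalpy, plus the entropy term, which is minus the temperature times the change in entropy. A correction of -2.4 kcal/mol leads from 53.5 kcal/mol in electronic energy to 51.1 kcal/mol in free energy. One molecule keeps its translation and nearly all its rotation: the entropy term alone comes to -0.2 kcal/mol. In the 44 reactions counted for this class the median correction is -1.9 kcal/mol, four in five from -2.7 kcal/mol to -1.4 kcal/mol; here it lies inside that range. Among these reactions a correction of -1.9 kcal/mol brought the electronic barrier to the one in free energy, within a margin of 0.8 kcal/mol, in at least four cases in five. What the median correction gives here, 51.6 kcal/mol, misses the computed 51.1 kcal/mol by 0.5 kcal/mol: inside the margin.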